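`C[C@@H:5]1[CH2:1][C:8](CC#N)=[N:6]1>>C/[CH:5]=[N:6]/[C:8](CC#N)=[CH2:1]`

`C[C@@H:5]1[CH2:1][C:8](C(=O)C(F)(F)F)=[N:6]1>>C/[CH:5]=[N:6]/[C:8](C(=O)C(F)(F)F)=[CH2:1]`

The two reactions shown share their class: either one, taken from left to right as drawn, is a four-electron ring opening of a 1-azetine.

One group separates the cyanomethyl member from the trifluoroacetyl member: the substituent on C8, a cyanomethyl group in the former and a trifluoroacetyl group in the latter. The left-hand side of both members is a four-membered ring of one nitrogen atom and three carbon atoms, with one double bond in the ring. There, C8 is double-bonded to N6, N6 is singly bonded to C5, and the methylene carbon C1 joins C8 to C5. The right-hand side of both members is an open chain with two double bonds: C1, now a methylene end, is double-bonded to C8, C8 is singly bonded to N6, and N6 is double-bonded to C5. C1-C5 breaks, and with it the ring is gone. C1-C8 rises to a double bond, N6-C5 rises to a double bond, and C8-N6 drops to a single bond. The changed group stands on C8 on both sides, through the methylene carbon of the cyanomethyl group and through the carbonyl carbon of the trifluoroacetyl group. That places it on an atom whose bonds change, and next to C1 and N6, whose bonds change as well. C5 lies one atom further off, across either C1 or N6.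

The reaction energies compared are electronic ones, for the gas phase; lower means further towards the negative; at 1.0 kcal/mol or less apart, two reaction energies are too close to call; for both members the reaction energy is taken between the reactant and the product, each at its lowest located minimum, right-hand side less left-hand side; structures are not part of the comparison: reactants and products are those optimised at B3LYP-D3(BJ)/def2-SVP for both levels.

At B3LYP/def2-SVP the cyanomethyl member shows a reaction energy of -7.3 kcal/mol, the trifluoroacetyl member one of -9.3 kcal/mol: the trifluoroacetyl member is lower in reaction energy by 2.0 kcal/mol.

The cyanomethyl member's reaction energy at B3LYP-D3(BJ)/def2-SVP amounts to -7.5 kcal/mol, the trifluoroacetyl member's to -9.7 kcal/mol, so that the trifluoroacetyl member lies 2.2 kcal/mol lower.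

Subtracting the cyanomethyl member's reaction energy from the trifluoroacetyl member's gives the energy of a formal exchange: the trifluoroacetyl member's reaction forwards, the cyanomethyl member's backwards.

From B3LYP/def2-SVP to B3LYP-D3(BJ)/def2-SVP, -0.2 kcal/mol is the shift of the cyanomethyl member's reaction energy and -0.4 kcal/mol that of the trifluoroacetyl member's; the difference between the two changes by 0.2 kcal/mol, from -2.0 kcal/mol to -2.2 kcal/mol.

For 399 pairs from 336 reactions of the class, the median sizes are 1.0 kcal/mol for the shift of a reaction energy and 0.3 kcal/mol for the change of a difference; in eight pairs out of ten the change stays at 0.7 kcal/mol or less; 312 pairs can be ranked at B3LYP/def2-SVP, and at B3LYP-D3(BJ)/def2-SVP the ranking is unchanged in 297, reversed in 1 and lost, as too close, in 14; this pair was itself counted.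

On a further pair from this class, take the difference at B3LYP-D3(BJ)/def2-SVP to be its value at B3LYP/def2-SVP: within 0.7 kcal/mol of that value eight times out of ten; the lower member stays the lower in 297 of 312 pairs that can be ranked; single reaction energies are shifted at least twice as much, 1.0 kcal/mol against 0.3 kcal/mol in the median; the accuracy of either level is not what these counts test.

Held against that rule, this pair's difference changes by 0.2 kcal/mol, within the rule's 0.7 kcal/mol; the trifluoroacetyl member stays the lower member, at B3LYP/def2-SVP and at B3LYP-D3(BJ)/def2-SVP.

How often such an estimate holds was counted on some computed cases of the class; for further cases it may hold less often.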